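`Cc1cccc([C:5]#[N+:3][S-:9])c1.OC[C:4]#[CH:2]>>Cc1cccc(-[c:5]2[n:3][s:9][c:4](CO)[cH:2]2)c1`

`Cc1cccc([C:5]#[N+:3][S-:9])c1.Cl[C:4]#[CH:2]>>Cc1cccc(-[c:5]2[n:3][s:9][c:4](Cl)[cH:2]2)c1`

The two reactions drawn here belong to one class: read from left to right, each is a 1,3-dipolar cycloaddition of a nitrile sulfide to an alkyne.

What stays the same in both reactions is the nitrile sulfide: a benzene ring carrying a methyl group and, meta to it, the chain of C5, N3 and S9, in which C5 is triple-bonded to N3, N3 bears a formal positive charge and S9 a formal negative charge. The partner in each reaction is a terminal alkyne, with hydrogen on C2 and a triple bond from C2 to C4. The hydroxymethyl member and the chloro member form the same two bonds, C5-C2 and S9-C4, and neither has a bond drawn as breaking. C5-N3 and C2-C4, triple in the reactants, remain as bonds of the new ring. The one group that is changed stands on C4: the hydroxymethyl member has a hydroxymethyl group there, joined through its methylene carbon, and the chloro member has a chlorine atom. This group sits directly on an atom that gains a bond, namely S9-C4. Each product is an isothiazole, a five-membered ring of one sulfur, one nitrogen and three carbons. Around that ring run C5, N3, S9, C4 and C2, with the aryl group on C5, hydrogen on C2 and the changed group on C4.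

The zero of both barriers is the separated molecules; the geometries come from B3LYP-D3(BJ)/def2-SVP for both levels; the numbers compared are electronic energies in the gas phase; gaps of 1.0 kcal/mol or less are left uncalled. At B3LYP-D3(BJ)/def2-SVP, the hydroxymethyl member has a barrier of 5.4 kcal/mol and the chloro member one of 8.5 kcal/mol: the hydroxymethyl member has the lower barrier, by 3.1 kcal/mol. At ωB97M-V/def2-TZVP one finds a barrier of 9.5 kcal/mol for the hydroxymethyl member and of 12.4 kcal/mol for the chloro member: the hydroxymethyl member has the lower barrier, by 2.9 kcal/mol. The hydroxymethyl member's barrier moves by +4.1 kcal/mol from B3LYP-D3(BJ)/def2-SVP to ωB97M-V/def2-TZVP, the chloro member's by +3.9 kcal/mol; taken as the chloro member's barrier less the hydroxymethyl member's, the gap is +3.1 kcal/mol at B3LYP-D3(BJ)/def2-SVP and +2.9 kcal/mol at ωB97M-V/def2-TZVP, a move of 0.2 kcal/mol. Among 312 counted pairs that 247 reactions of the class form, a barrier's move has a median size of 3.8 kcal/mol, a gap's move one of 0.3 kcal/mol, and eight of ten gaps move by no more than 0.7 kcal/mol; among the 99 pairs with a called gap at B3LYP-D3(BJ)/def2-SVP the order is the same at ωB97M-V/def2-TZVP for 84, the other way round for none and too close to call for 15; this pair is one of those counted. With a further pair of the class in view, the gap at ωB97M-V/def2-TZVP is estimated as the gap at B3LYP-D3(BJ)/def2-SVP, plus or minus 0.7 kcal/mol in eight cases of ten; a barrier by itself moves by 3.8 kcal/mol in the median, at least twice as far as a gap (0.3 kcal/mol); these numbers leave aside how near either level comes to the truth. This pair's own move of the gap, 0.2 kcal/mol, lies within the 0.7 kcal/mol that covers eight cases of ten; the order of the two holds, with the hydroxymethyl member the lower at B3LYP-D3(BJ)/def2-SVP as at ωB97M-V/def2-TZVP.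

How often such an estimate holds was counted on some computed cases of the class; for further cases it may hold less often.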